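What could the forecaster see, and what was hidden from it? It had the drawn structures, the list of bonds that change, the level and the medium. It had no number of the calculation. The reactant is `[H]/[O+:9]=[C-:4]/[C:8]1(C)NC=[N:1]1`, the product `C[c:8]1[nH]c[n:1][c:4]1[OH:9]`.

What do the drawings alone settle? C8 is a ring carbon in a ring of four atoms, and it carries a methyl group and the exocyclic carbon C4. C4 bears the hydroxy oxygen O9 and is drawn with a formal negative charge beside a formally positive O9. N1 is the imine nitrogen of the ring and is bonded to C8. In the product N1 is bonded to C4, and the ring has five atoms. So C4-N1 forms and C8-N1 breaks, and the three atoms C4, C8 and N1 make up the ring of reacting atoms at the transition state.

How did the forecaster get from there to its guesses? The forecaster pictured C4 as a carbene carbon with an empty orbital, onto which the neighbouring N1 would swing from C8. It reasoned that the hydroxy group would feed lone-pair density into that orbital and that this would make the climb harder. The forecaster thought that the opening of the small ring and the conjugated five-membered product would push the other way. It reasoned that the lone pair of N1 could reach toward C4 while the old bond was still largely in place. The forecaster expected a strongly downhill step, so the transition state should come early. The new bond should then still be long, and the old bond should have stretched only slightly from a normal single bond.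

What has to be known before any of this can be tested? The geometry comes before the energies. At the start the calculation gives C8-N1 measuring 1.51 Å at the reactant end of the path. At the saddle point it gives C4-N1 at 1.94 Å and C8-N1 at 1.89 Å at the transition state. The new bond ends as C4-N1 measuring 1.36 Å at the product end of the path.

Lengths alone do not say how much bonding is left, so what do the bond orders show? A word on their meaning: the bond orders are of Wiberg's kind, in the IAO basis and the charges are IAO charges, at B3LYP-D3(BJ)/def2-SVP. The calculation finds a bond order of 0.41 for C4-N1 at the transition state and a bond order of 0.56 for C8-N1. Set against the whole change of each bond, C4-N1 has made 28% of its change in bond order, and C8-N1 has made 41% of its change in bond order. As for the pair, on average the two forming and breaking bonds stand at 35% of their change in bond order. Does the path have a pause anywhere? By the calculation, along the path the bonds change in one stage.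

Does charge pile up on the three atoms on the way? At the start the calculation gives C4 with a charge of -0.04 e at the reactant end of the path, N1 with a charge of -0.38 e and C8 with a charge of 0.23 e. At the saddle point it gives C4 with a charge of -0.06 e at the transition state, N1 with a charge of -0.33 e and C8 with a charge of 0.24 e.

Now the energies, and with them the question from where they are counted: barriers are counted from the minimum at the reactant end of the path; unless something else is named they are given in electronic energy, in the gas phase, at M06-2X/def2-TZVP//B3LYP-D3(BJ)/def2-SVP. How much is released? The calculation gives a reaction energy of -97.2 kcal/mol in electronic energy between the minima at the two ends of the path at M06-2X/def2-TZVP//B3LYP-D3(BJ)/def2-SVP in the gas phase. How high is the climb, and does the answer hang on one functional? The calculation says that on this one geometry the barrier in electronic energy above the minimum at the reactant end of the path in the gas phase comes to 19.3 kcal/mol at B3LYP-D3(BJ)/def2-SVP, 22.0 kcal/mol at ωB97M-V/def2-TZVP and 21.9 kcal/mol at M06-2X/def2-TZVP.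

What became of each guess? On the new bond: the blind forecast of 2.05 Å for C4-N1 at the transition state came out 0.11 Å too long, which counts as a hit. On the old bond: the forecast of 1.62 Å for C8-N1 came out 0.27 Å too short. On the place of the saddle point along the path: the blind forecast that the transition state would be early holds: this is an early transition state. On the height: the blind forecast of 12.0 kcal/mol for the barrier in electronic energy above the minimum at the reactant end of the path at M06-2X/def2-TZVP//B3LYP-D3(BJ)/def2-SVP in the gas phase came out 9.9 kcal/mol too low.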